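Note to self: read the groups at the reacting atoms off the drawing, labels in place: `COC(=O)[C:4]1=[C:10](c2ccc(Cl)cc2)[N:5](C)[C:1](=[O:7])[C:2]1=[O:9]>>COC(=O)[C:4](/[C:10](c1ccc(Cl)cc1)=[N:5]/C)=[C:2]=[O:9].[C-:1]#[O+:7]`. The step drawn here, read from left to right, is a loss of carbon monoxide from a pyrrole-2,3-dione to an imidoylketene.

The reactant is a five-membered ring of C4, C10, N5, C1 and C2: one nitrogen and four carbons. C4 carries the methyl ester group and is double-bonded to C10. C10 carries the aryl ring, a phenyl with chlorine para to the point of attachment, and is also bonded to N5. N5 carries a methyl group and has no hydrogen. C1 and C2 are adjacent carbonyl carbons: C1 bears O7 and stands between N5 and C2, while C2 bears O9 and closes the ring back to C4. Two ring bonds break, N5-C1 and C1-C2, both at C1. That takes C1 out of the ring with O7 still on it, and C1-O7 rises to a triple bond in carbon monoxide, the second product. The remaining ring atoms N5, C10, C4 and C2 stay joined as an open chain. Along that chain, N5-C10 rises to a double bond, C4-C10 drops to a single bond and C2-C4 rises to a double bond. What is new in `C/[N:5]=[C:10](/[C:4](=[C:2]=[O:9])C(=O)OC)c1ccc(Cl)cc1` is the ketene unit at C4, with C2 now bearing just C4 and O9, and the imine unit at C10, with N5 now bearing C10 and its methyl group. C4 keeps the ester group and C10 keeps the aryl ring.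

Gas phase, electronic energies, barriers from the reactant at its lowest located minimum; the geometries come from B3LYP-D3(BJ)/def2-SVP. The barrier of this step: 45.8 kcal/mol at B3LYP-D3(BJ)/def2-SVP; 40.5 kcal/mol at B3LYP-D3(BJ)/def2-TZVP; the move, -5.3 kcal/mol. Of its class 84 steps are computed alike: for them that move has a median of -4.9 kcal/mol, and eight of ten lie between -5.8 kcal/mol and -4.6 kcal/mol: this step lies inside that span. What to allow for on a next step of this class computed alike: 0.9 kcal/mol around the barrier at B3LYP-D3(BJ)/def2-SVP with the class's median added, as in eight of ten or more of these steps. This step's own sum, 40.9 kcal/mol, misses its barrier at B3LYP-D3(BJ)/def2-TZVP by 0.4 kcal/mol: within the allowance.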